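`[F:1][C:2][F:8].CC(C)(c1cc(F)cc(F)c1)[C:7]#[CH:4]`

Two fluorine atoms, F1 and F8, sit on the reacting carbon C2, and these are its only neighbours: C2 bears no hydrogen and no carbon. The other two reacting atoms, C4 and C7, are the ends of a carbon-carbon triple bond. C4 is the terminal alkyne carbon and bears one hydrogen. C7 is bonded to a carbon with four carbon neighbours: C7 itself, two methyl groups and a phenyl ring whose two fluorine atoms stand meta to the point of attachment. Neither fluorine of that ring is bonded to a reacting atom.

The step as drawn is `[F:1][C:2][F:8].CC(C)(c1cc(F)cc(F)c1)[C:7]#[CH:4]>>CC(C)(c1cc(F)cc(F)c1)[C:7]1=[CH:4][C@:2]1([F:1])[F:8]`. The step drawn here, read from left to right, is an addition of a singlet carbene to an alkyne (a cyclopropene forms).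

The carbene supplies one carbon, C2, and the alkyne supplies the two carbons C4 and C7. Two bonds form, C2-C4 and C2-C7, and both of them end on C2, so C2 is the atom shared by the new bonds. C4-C7 is a triple bond in the alkyne and a double bond in the product. F1-C2 and C2-F8 are drawn as single bonds on both sides of the arrow. No bond is drawn as broken, and no atom enters or leaves: the product's atoms are those of the two reactants. New in the product is a three-membered ring of C2, C4 and C7, with the double bond C4-C7 inside it; C2 now bears F1, F8 and its two ring bonds, C4 its hydrogen, and C7 the substituted carbon.

Gas phase, electronic energies, barriers from the separated molecules; the geometries come from B3LYP-D3(BJ)/def2-SVP. This step's barrier is 10.5 kcal/mol at M06-2X/def2-TZVP and 12.3 kcal/mol at ωB97M-V/def2-TZVP: it moves by +1.8 kcal/mol. The class's own record, 35 steps computed alike: a median move of +1.6 kcal/mol, eight of ten from +1.0 kcal/mol to +1.9 kcal/mol: this step lies inside that span. Add the class's median to a barrier at M06-2X/def2-TZVP: in eight of ten or more of these steps the sum lay within 0.6 kcal/mol of the barrier at ωB97M-V/def2-TZVP; on a next step of the class allow for as much. This step's own sum, 12.1 kcal/mol, misses its barrier at ωB97M-V/def2-TZVP by 0.2 kcal/mol: within the allowance; taken as it is, the barrier at M06-2X/def2-TZVP misses that at ωB97M-V/def2-TZVP by 1.8 kcal/mol; this step is one of the 35 steps counted.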